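`Br[C:1]([CH:3]=[CH2:4])=[CH2:8].C1CC1[CH:7]=[O:2]`

In the diene `[CH2:4]=[CH:3][C:1](=[CH2:8])Br` a bromine atom sits on C1, an inner carbon of the chain. C1 is double-bonded to the methylene end C8, and C3 links it to the other methylene end, C4. The second molecule is an aldehyde: C7 is double-bonded to O2, bears one hydrogen and carries one further group. That group is the one thing that changes from member to member. It stands directly on a reacting atom, and the bromine stands on the neighbour of a reacting atom, C8.

What happens to these atoms is the same in all seven members. The cyclopropyl member shows the change: `Br[C:1]([CH:3]=[CH2:4])=[CH2:8].C1CC1[CH:7]=[O:2]>>Br[C:1]1=[CH:3][CH2:4][O:2][C@@H:7](C2CC2)[CH2:8]1`. Two bonds form, C8-C7 and C4-O2. C7-O2 drops to a single bond. C8-C1 and C3-C4 drop to single bonds as well, and C1-C3 rises to a double bond. The diene supplies four carbons, the aldehyde supplies two atoms, and the reacting atoms form a ring of six atoms at the transition state. The product `Br[C:1]1=[CH:3][CH2:4][O:2][C@@H:7](C2CC2)[CH2:8]1` keeps the bromine on C1 and has the cyclopropyl group on C7.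

Which groups does C7 carry across the series? Four members carry a group of carbon and hydrogen alone: cyclopropyl in `[O:2]=[CH:7]C1CC1`, ethyl in `CC[CH:7]=[O:2]`, isopropyl in `CC(C)[CH:7]=[O:2]` and methyl in `C[CH:7]=[O:2]`. In the methoxymethyl member, `COC[CH:7]=[O:2]`, an ether oxygen stands on the carbon next to C7. In the methoxycarbonyl member, `COC(=O)[CH:7]=[O:2]`, C7 is bonded directly to the carbon of an ester group, and two carbonyls sit side by side. In the trifluoromethyl member, `[O:2]=[CH:7]C(F)(F)F`, C7 is bonded to a carbon that bears three fluorine atoms.

Which way should the barriers run? The forecaster reasoned that the aldehyde side would carry the reaction. It reasoned that a carbonyl acceptor orbital of lower energy would give a cheaper transition state. The forecaster expected that the trifluoromethyl group would give the lowest barrier because it would withdraw hardest, by induction alone. The forecaster thought that the methoxycarbonyl member would come second because part of the ester group's pull would be shared with its own carbonyl. The methoxymethyl group should come next, as a weak inductive acceptor through its ether oxygen. The plain alkyl groups were expected to be mild donors that would raise the acceptor orbital. The forecaster judged that donation would grow from methyl to ethyl to isopropyl, and that the barriers would climb in that order. The forecaster expected that the cyclopropyl member would have the highest barrier of all because its bent ring bonds would conjugate with the carbonyl.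

How high are the barriers, then? Unless something else is named, an energy here is an electronic energy at ωB97M-V/def2-TZVP on geometries from B3LYP-D3(BJ)/def2-SVP in the gas phase, and a barrier is counted from the separated molecules. The blind forecast that the barriers would rise in the order the trifluoromethyl member, the methoxycarbonyl member, the methoxymethyl member, the methyl member, the ethyl member, the isopropyl member and the cyclopropyl member holds as far as the calculation tells them apart: in rising order of the barrier in electronic energy above the separated molecules at ωB97M-V/def2-TZVP//B3LYP-D3(BJ)/def2-SVP in the gas phase: the methoxycarbonyl member, 17.2 kcal/mol, and the trifluoromethyl member, 17.3 kcal/mol, about the same; the methoxymethyl member, 20.9 kcal/mol; the isopropyl member, 24.9 kcal/mol, and the ethyl member, 25.4 kcal/mol, and the methyl member, 25.5 kcal/mol, about the same; the cyclopropyl member, 27.2 kcal/mol. The whole series spans a range of 10.0 kcal/mol between the lowest and the highest value of the barrier in electronic energy above the separated molecules at ωB97M-V/def2-TZVP//B3LYP-D3(BJ)/def2-SVP in the gas phase in the series.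

Now the reaction energies, for the step from the two separate molecules to the ring. In rising order of the reaction energy in electronic energy between the separate, relaxed molecules of the two sides at ωB97M-V/def2-TZVP//B3LYP-D3(BJ)/def2-SVP in the gas phase: the trifluoromethyl member, -36.6 kcal/mol; the methoxycarbonyl member, -33.3 kcal/mol; the methoxymethyl member, -30.5 kcal/mol; the methyl member, -28.6 kcal/mol, and the isopropyl member, -28.5 kcal/mol, and the ethyl member, -28.3 kcal/mol, about the same; the cyclopropyl member, -25.8 kcal/mol. Does the reaction energy go along with the barrier here? Among the seven members, in every pair that differs in both, the lower barrier in electronic energy above the separated molecules at ωB97M-V/def2-TZVP//B3LYP-D3(BJ)/def2-SVP in the gas phase goes with the lower reaction energy between the separate, relaxed molecules of the two sides.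

Now to the transition state itself. Bond orders are Wiberg bond orders in the IAO basis and charges are IAO charges, at B3LYP-D3(BJ)/def2-SVP. C7 is the atom that bears the varied group, and the charge there is the next quantity. In rising order of the charge on C7 at the transition state: the methoxycarbonyl member, 0.12 e, and the trifluoromethyl member, 0.12 e, about the same; the methoxymethyl member, 0.17 e, and the cyclopropyl member, 0.18 e, and the ethyl member, 0.18 e, and the isopropyl member, 0.18 e, and the methyl member, 0.18 e, about the same. Does the charge on C7 at the transition state go along with the barrier? Among the seven members, in every pair that differs in both, the lower barrier in electronic energy above the separated molecules at ωB97M-V/def2-TZVP//B3LYP-D3(BJ)/def2-SVP in the gas phase goes with the less positive charge on C7 at the transition state; in seven further pairs the barrier differs though that charge does not.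

Where do the other reacting atoms stand at that point? The cyclopropyl member has a charge of -0.30 e on C8 at the transition state of the cyclopropyl member, a charge of -0.12 e on C4 and a charge of -0.44 e on O2. The trifluoromethyl member has a charge of -0.29 e on C8 at the transition state of the trifluoromethyl member, a charge of -0.14 e on C4 and a charge of -0.44 e on O2.

How far have the two new bonds come? For the carbon-oxygen bond, in rising order of the share of its change in bond order that C4-O2 has made at the transition state: the trifluoromethyl member, 28%; the methoxymethyl member, 35%, and the methoxycarbonyl member, 36%, and the methyl member, 37%, and the cyclopropyl member, 38%, and the ethyl member, 38%, and the isopropyl member, 38%, about the same. On the carbon-carbon side, C8-C7 has made 48% of its change in bond order at the transition state of the trifluoromethyl member, and C8-C7 has made 45% of its change in bond order at the transition state of the methoxycarbonyl member. At the transition state of the trifluoromethyl member, C4-O2 is less advanced than C8-C7. As for the place of the saddle point on the path, the transition state of the trifluoromethyl member is early, and the transition state of the methyl member is central.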